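The forecaster could see the two drawn molecules, the list of bonds that change, and the method that was going to be used. It could see no energy, no length and no optimised geometry.

What do the structures say by themselves? As drawn, partner A is `[O-:4][N+:8]#[C:2]Cl`, which bears C2, O4 and N8, and partner B is `CO[C:6]1=[CH:5]CCCC1=O`, which bears C5 and C6. In partner A a chlorine sits on C2, C2 is drawn triply bonded to N8, and N8 carries the formally negative O4. In partner B the double bond C5-C6 lies in a six-membered ring. C6 carries the methoxy group and is joined to the carbonyl carbon, while C5 carries a hydrogen. In the product `CO[C@:6]12[O:4][N:8]=[C:2](Cl)[C@H:5]1CCCC2=O` C2-C5 forms and O4-C6 forms, so a new five-membered ring is fused onto the old one. Nothing is broken outright.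

How did the forecast get from there to a barrier? The forecaster reasoned that the cost would be the bending of the linear partner and the pyramidalizing of the two alkene carbons. It expected the growing new bonds to pay part of that back. The forecaster judged that the chlorine would pull down the empty orbital of one partner, that the carbonyl would do the same for the other, and that the methoxy group would push up the alkene's filled orbital. It concluded that the orbital interaction should be reasonable but not strong, and that the barrier should be of the kind common for additions of this sort.

And the two lengths? The forecaster argued that the methoxy lone pair would put the larger share of the alkene's filled orbital on C5. It thought that C2 would be the electrophilic end of its molecule. The forecaster pictured C2-C5 as the tighter contact at the saddle point, and it expected O4 to keep a greater distance from the substituted C6.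

Where on the path would the saddle point lie? The forecaster reasoned that both bonds would be partly made while one stayed long, and it guessed a central transition state.

Now the geometry of the optimised saddle point, where the reacting atoms form a ring of five. For the carbon-carbon contact the calculation finds C2-C5 measuring 2.28 Å at the transition state, against C2-C5 measuring 1.51 Å at the product end of the path. The blind forecast of 2.15 Å for C2-C5 at the transition state was 0.13 Å too short, which counts as a hit.

The other contact is the one from oxygen to the methoxy-bearing carbon. The same structure has O4-C6 measuring 2.67 Å, and the ring once closed has O4-C6 measuring 1.45 Å at the product end of the path. On this second distance, the blind forecast of 2.45 Å for O4-C6 at the transition state was 0.22 Å too short.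

What moves at the saddle point? The structure shows a single imaginary frequency of 337i cm-1. Within that mode C2-C5 makes up 81% of the stretching of the two forming bonds in the imaginary mode.

How far have the bonds come? A word on terms: by bond order is meant the Wiberg bond order in the IAO basis, by charge the IAO charge, at B3LYP-D3(BJ)/def2-SVP. In these terms C2-C5 stands at 24% of its change in bond order at the transition state, and O4-C6 stands at 10% of its change in bond order. On average the two forming bonds stand at 17% of their change in bond order. As to the place of the saddle point on the path, the blind forecast that the transition state would be central does not hold: the transition state is early.

What does it cost to shape the partners? The convention comes here: energies are given in electronic energy at ωB97M-V/def2-TZVP//B3LYP-D3(BJ)/def2-SVP in the gas phase, unless something else is named, and a barrier is counted from the complex of the two partners. Split into parts, the 11.0 kcal/mol of electronic energy to distort partner A, the 4.1 kcal/mol of electronic energy to distort partner B and the electronic interaction energy of -14.4 kcal/mol between them add up to the barrier of 0.7 kcal/mol in electronic energy above the separated molecules at B3LYP-D3(BJ)/def2-SVP in the gas phase.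

How much energy does the closed ring set free? Between the ends of the path the computation yields a reaction energy in electronic energy between the minima at the two ends of the path at ωB97M-V/def2-TZVP//B3LYP-D3(BJ)/def2-SVP in the gas phase that comes to -56.5 kcal/mol.

How high is the climb from the complex? The computed answer is a barrier in electronic energy above the complex of the two partners at ωB97M-V/def2-TZVP//B3LYP-D3(BJ)/def2-SVP in the gas phase that comes to 11.0 kcal/mol. The blind forecast of 12.0 kcal/mol for the barrier in electronic energy above the complex of the two partners at ωB97M-V/def2-TZVP//B3LYP-D3(BJ)/def2-SVP in the gas phase was 1.0 kcal/mol too high, which counts as a hit.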